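Which bonds change when `CC(=O)C(=C=O)C(C)C` meets `CC(=O)C(F)(F)F`?

Start with the groups at the reacting atoms, in the step as drawn: `CC(C)[C:8]([C:5](C)=[O:9])=[C:3]=[O:6].C[C:7](C(F)(F)F)=[O:10]>>CC(C)[C:8]1=[C:5](C)[O:9][C@@:7](C)(C(F)(F)F)[O:10][C:3]1=[O:6]`. The step drawn here, read from left to right, is a [4+2] cycloaddition of an alpha-oxoketene with a carbonyl compound to a 1,3-dioxin-4-one.

In the oxoketene, C8 carries an isopropyl group and stands between two further carbons, C5 and C3. C5 is the carbonyl carbon of an acetyl group, with a methyl group and O9 on it. C3 is the central carbon of the ketene unit, doubly bonded to both C8 and O6. In the ketone, C7 is the carbonyl carbon, doubly bonded to O10, and it carries a methyl group and a trifluoromethyl group. The reacting ends are O9 and C3 on the oxoketene, C7 and O10 on the ketone.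

The product `C[C:5]1=[C:8](C(C)C)[C:3](=[O:6])[O:10][C@:7](C)(C(F)(F)F)[O:9]1` contains a six-membered ring. Two bonds form, O9-C7 and C3-O10, and each of them joins one molecule to the other. C7-O10 drops to a single bond. O9-C5 drops to a single bond. C8-C3 drops to a single bond. C5-C8 rises to a double bond, between the carbon with the methyl group and the carbon with the isopropyl group. C7 now holds both O9 and O10 beside its methyl and trifluoromethyl groups, and the product is drawn with one configuration at this centre. C3 is now singly bonded to C8 and to O10, and it is the carbonyl carbon of the ring.

By reaction energy is meant the difference between the separate, relaxed molecules of the two sides; the geometries come from B3LYP-D3(BJ)/def2-SVP and stay the same at both levels; the energies are electronic, in the gas phase. For this step the calculation gives a reaction energy of -25.0 kcal/mol at B3LYP/def2-SVP and of -32.4 kcal/mol at B3LYP-D3(BJ)/def2-SVP; that is a shift of -7.4 kcal/mol. For this class (473 counted steps), the median shift is -6.1 kcal/mol, with eight of ten between -7.6 kcal/mol and -4.3 kcal/mol; this step, one of those counted, lies inside that span. With a further step of this class in hand, the reaction energy at B3LYP-D3(BJ)/def2-SVP is estimated as the one at B3LYP/def2-SVP less 6.1 kcal/mol; the margin is 1.8 kcal/mol, that span's farthest reach from its median; it is the shift's spread that the margin measures: how near either level comes to the true value is another matter. This step by the rule: -25.0 kcal/mol less 6.1 kcal/mol comes to -31.1 kcal/mol, against -32.4 kcal/mol at B3LYP-D3(BJ)/def2-SVP, a gap of 1.3 kcal/mol, inside the margin.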